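`CC(C)(C)[N+:5](=[CH2:1])[O-:6].CS[C:4]#[CH:8]`

Let us start with the ring of atoms in which the bonds change: C1, N5, O6, C4 and C8, a ring of five reacting atoms at the saddle point. We draw the two partners side by side, `CC(C)(C)[N+:5](=[CH2:1])[O-:6]` and `CS[C:4]#[CH:8]`. In the one, N5 carries the tert-butyl group and a formal positive charge, O6 the formal negative charge, and C1 is a methylene end. In the other, C4 bears the methylsulfanyl group and C8 a hydrogen atom.

Now we connect the ends. C1-C8 forms and O6-C4 forms, two new bonds in the same step. Along with them, C1-N5 drops to a single bond, and the triple bond C8-C4 is drawn as a double bond in `CS[C:4]1=[CH:8][CH2:1][N:5](C(C)(C)C)[O:6]1`. The formal charges on N5 and O6 are gone in that drawing, and the sulfur substituent stands on the ring carbon next to oxygen.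

That is all the drawing tells us. How high is the saddle point above the two free molecules? And how far does that number depend on the level at which we evaluate it? We need a convention before any energy goes on the board: unless something else is named, an energy here is an electronic energy at B3LYP-D3(BJ)/def2-SVP in the gas phase, and a barrier is counted from the separated molecules. The saddle point and the minima on both sides were optimised at B3LYP-D3(BJ)/def2-SVP, and every other level is a single point on those geometries.

At the geometry's own level we write down a 5.3 kcal/mol barrier in electronic energy above the separated molecules at B3LYP-D3(BJ)/def2-SVP in the gas phase. Next on the board comes a 10.4 kcal/mol barrier in electronic energy above the separated molecules at M06-2X/6-311+G(d,p)//B3LYP-D3(BJ)/def2-SVP in the gas phase. Below it we note an 8.1 kcal/mol barrier in electronic energy above the separated molecules at PBE0-D3(BJ)/def2-TZVP//B3LYP-D3(BJ)/def2-SVP in the gas phase. The fourth entry is an 11.4 kcal/mol barrier in electronic energy above the separated molecules at ωB97M-V/def2-TZVP//B3LYP-D3(BJ)/def2-SVP in the gas phase.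

The reaction energies get a column of their own. The calculation starts it with a -49.8 kcal/mol reaction energy in electronic energy between the separate, relaxed molecules of the two sides at B3LYP-D3(BJ)/def2-SVP in the gas phase. Then we have a -49.9 kcal/mol reaction energy in electronic energy between the separate, relaxed molecules of the two sides at M06-2X/6-311+G(d,p)//B3LYP-D3(BJ)/def2-SVP in the gas phase. After that stands a -51.6 kcal/mol reaction energy in electronic energy between the separate, relaxed molecules of the two sides at PBE0-D3(BJ)/def2-TZVP//B3LYP-D3(BJ)/def2-SVP in the gas phase. The column closes with a -50.5 kcal/mol reaction energy in electronic energy between the separate, relaxed molecules of the two sides at ωB97M-V/def2-TZVP//B3LYP-D3(BJ)/def2-SVP in the gas phase.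

What remains are the shifts of the barrier against the geometry's own level, in the same order of levels. In electronic energy in the gas phase, the change from B3LYP-D3(BJ)/def2-SVP to M06-2X/6-311+G(d,p)//B3LYP-D3(BJ)/def2-SVP raises the barrier, counted from the separated molecules, by 5.1 kcal/mol. In electronic energy in the gas phase, the change from B3LYP-D3(BJ)/def2-SVP to PBE0-D3(BJ)/def2-TZVP//B3LYP-D3(BJ)/def2-SVP raises the barrier, counted from the separated molecules, by 2.8 kcal/mol. In electronic energy in the gas phase, the change from B3LYP-D3(BJ)/def2-SVP to ωB97M-V/def2-TZVP//B3LYP-D3(BJ)/def2-SVP raises the barrier, counted from the separated molecules, by 6.1 kcal/mol.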